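In the reaction `CC(=O)/[CH:4]=[N+:8](/C)[O-:2].FC(F)C[C:7]#[CH:9]>>CC(=O)[C@H:4]1[N:8](C)[O:2][C:7](CC(F)F)=[CH:9]1`, C4 carries an acetyl group and a hydrogen atom and is double-bonded to N8, which bears a methyl group and O2. C7 carries a difluoroethyl group attached through a methylene carbon, and C9 is the terminal carbon of the triple bond. As drawn, from left to right, this step is a 1,3-dipolar cycloaddition of a nitrone to an alkyne. Two bonds form, C4-C9 and O2-C7, while C4-N8 drops to a single bond and C7-C9 to a double bond. The product ring has five atoms: C4, N8, O2, C7 and C9.

The forecaster reasoned that the acetyl group would make C4 more electrophilic. It reasoned that the difluoroethyl group would stand too remote to perturb the triple bond much. The forecaster concluded that the acetyl group would help with such a mildly perturbed alkyne. The forecaster reasoned that pi bonds would give way to two new sigma bonds. That change should release energy, and the weak nitrogen-oxygen bond left in the ring should trim the gain.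

What follows is electronic energy at ωB97M-V/def2-TZVP on geometries from B3LYP-D3(BJ)/def2-SVP in the gas phase, with each barrier counted from the separated molecules, wherever nothing else is named. The climb to the saddle point comes out as a barrier of 9.6 kcal/mol at ωB97M-V/def2-TZVP//B3LYP-D3(BJ)/def2-SVP in the gas phase, in electronic energy, above the separated molecules. The blind forecast of 14.0 kcal/mol for the barrier in electronic energy above the separated molecules at ωB97M-V/def2-TZVP//B3LYP-D3(BJ)/def2-SVP in the gas phase turned out 4.4 kcal/mol too high.

Next in the sequence of energies comes a barrier of 10.6 kcal/mol at ωB97M-V/def2-TZVP//B3LYP-D3(BJ)/def2-SVP in the gas phase, in electronic energy with zero-point energy, above the separated molecules. The enthalpy of activation is the enthalpy difference between the saddle point and the starting point: electronic energy with zero-point and thermal energy and the pressure-volume term, and with no entropy term. For this quantity the calculation gives a barrier of 10.1 kcal/mol at ωB97M-V/def2-TZVP//B3LYP-D3(BJ)/def2-SVP in the gas phase, in enthalpy, above the separated molecules. The step to free energy brings a barrier of 23.9 kcal/mol at ωB97M-V/def2-TZVP//B3LYP-D3(BJ)/def2-SVP in the gas phase, in free energy (harmonic, 1 atm), above the separated molecules. The treatment of the low modes leads to a barrier of 24.5 kcal/mol at ωB97M-V/def2-TZVP//B3LYP-D3(BJ)/def2-SVP in the gas phase, in free energy (low modes after Grimme, 1 atm), above the separated molecules. The standard state is the last choice in this series, with a barrier of 22.0 kcal/mol at ωB97M-V/def2-TZVP//B3LYP-D3(BJ)/def2-SVP in the gas phase, in free energy (harmonic, 1 M), above the separated molecules and a barrier of 22.6 kcal/mol at ωB97M-V/def2-TZVP//B3LYP-D3(BJ)/def2-SVP in the gas phase, in free energy (low modes after Grimme, 1 M), above the separated molecules.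

A second zero is the complex of the two partners, the minimum at the reactant end of the path. From that minimum the climb is a barrier of 16.3 kcal/mol at ωB97M-V/def2-TZVP//B3LYP-D3(BJ)/def2-SVP in the gas phase, in electronic energy, above the complex of the two partners. Free energy from the same zero comes to a barrier of 19.2 kcal/mol at ωB97M-V/def2-TZVP//B3LYP-D3(BJ)/def2-SVP in the gas phase, in free energy (harmonic, 1 M), above the complex of the two partners. As for the distance between the two zeros, counted from the complex of the two partners the barrier in electronic energy at B3LYP-D3(BJ)/def2-SVP in the gas phase is 9.6 kcal/mol higher than counted from the separated molecules. The depth of the complex is no sharp number here: in a double-zeta basis close partners borrow each other's basis functions, and that lowers both the complex and the transition state by a few kcal/mol against the separated molecules.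

The path ends at the product `CC(=O)[C@@H]1C=C(CC(F)F)ON1C`. The step has a reaction energy of -52.2 kcal/mol at ωB97M-V/def2-TZVP//B3LYP-D3(BJ)/def2-SVP in the gas phase, in electronic energy, between the separate, relaxed molecules of the two sides. The blind forecast of -28.0 kcal/mol for the reaction energy in electronic energy between the separate, relaxed molecules of the two sides at ωB97M-V/def2-TZVP//B3LYP-D3(BJ)/def2-SVP in the gas phase turned out 24.2 kcal/mol too high. The path has a reaction energy of -45.4 kcal/mol at ωB97M-V/def2-TZVP//B3LYP-D3(BJ)/def2-SVP in the gas phase, in electronic energy, between the minima at the two ends of the path. Its geometry level has a reaction energy of -40.1 kcal/mol at B3LYP-D3(BJ)/def2-SVP in the gas phase, in electronic energy, between the minima at the two ends of the path.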